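Notes to self, starting from the groups in the drawing: `FC(F)(F)[C:10]([CH:7]=[C:5]=[O:8])=[O:6].C[C:3]#[CH:2]>>C[c:3]1[c:5](=[O:8])[cH:7][c:10](C(F)(F)F)[o:6][cH:2]1`. As drawn, from left to right, this step is a [4+2] cycloaddition of an alpha-oxoketene with an alkyne to a 4H-pyran-4-one. On the left, `[O:8]=[C:5]=[CH:7][C:10](=[O:6])C(F)(F)F` carries the trifluoromethyl group on C10, the carbonyl carbon that holds O6. Next to C10 stands C7, which bears one hydrogen and is joined by a double bond to C5, the ketene carbon, and C5 holds O8. The partner `[CH:2]#[C:3]C` is propyne: C2, at the open end of the triple bond, carries one hydrogen, and C3 carries the methyl group. On the right stands `C[c:3]1[cH:2][o:6][c:10](C(F)(F)F)[cH:7][c:5]1=[O:8]`, one six-membered ring with a single ring oxygen. Two bonds form: O6-C2 and C5-C3. The methyl-bearing C3 is the alkyne carbon that bonds to C5, and the hydrogen-bearing C2 is the one that bonds to O6. No bond is drawn as breaking outright. O6-C10 drops to a single bond, C7-C5 drops to a single bond, and C10-C7 rises to a double bond. C2-C3, triple on the left, is drawn double on the right. The ring runs O6, C2, C3, C5, C7, C10 and back to O6, with O8 outside it on C5. The energies are electronic, in the gas phase; one set of geometries, optimised at B3LYP-D3(BJ)/def2-SVP, serves both levels; each reaction energy is taken between the separate, relaxed molecules of the two sides. For this step the calculation gives a reaction energy of -56.8 kcal/mol at B3LYP/def2-SVP and of -62.7 kcal/mol at B3LYP-D3(BJ)/def2-SVP: a shift of -5.9 kcal/mol. Within the class, over 277 counted steps, the median shift is -6.0 kcal/mol and eight of ten fall between -7.2 kcal/mol and -4.8 kcal/mol; among those counted, this step lies inside that span. For a further step in this class, the class's rule gives that step's reaction energy at B3LYP-D3(BJ)/def2-SVP as the one at B3LYP/def2-SVP less 6.0 kcal/mol, allowing 1.2 kcal/mol, as far as that span reaches from the median; such a margin covers the move from one level to the other and says nothing of the error left at the second. Applied to this step, the rule turns -56.8 kcal/mol into -62.8 kcal/mol (less 6.0 kcal/mol); the value computed at B3LYP-D3(BJ)/def2-SVP is -62.7 kcal/mol, 0.1 kcal/mol away, inside the margin.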